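`CC(=O)[C:2](C)=[N+:9]=[N-:7].C1COC([C:8]#[CH:3])O1`

Can you find C2-C8 and N7-C3 in the product, the two bonds that have to be made, and does any bond have to be broken outright? Here is the reaction: `CC(=O)[C:2](C)=[N+:9]=[N-:7].C1COC([C:8]#[CH:3])O1>>CC(=O)[C@:2]1(C)[N:9]=[N:7][CH:3]=[C:8]1C1OCCO1`. As drawn, from left to right, this step is a 1,3-dipolar cycloaddition of a diazo compound to an alkyne. What are the two molecules? In the diazo compound, C2 carries a methyl group and an acetyl group and is double-bonded to the central nitrogen N9, which bears the positive formal charge; the terminal nitrogen N7 bears the negative one. The partner is a terminal alkyne: C3 bears the hydrogen, and C8 bears a five-membered dioxolane ring through the ring carbon between its two oxygens. Which atoms meet? C8 meets C2, and C3 meets N7. No atom pair loses its link outright: C2-N9 drops to a single bond, and C8-C3 drops to a double bond. What is new in the product? It has a five-membered ring of C2, N9, N7, C3 and C8, and both formal charges are gone. C2 is now a stereocentre bearing the methyl group, the acetyl group, N9 and C8; C3 bears N7 and its hydrogen, and C8 bears C2 and the dioxolane ring. Geometries from B3LYP-D3(BJ)/def2-SVP; on them electronic energies in the gas phase, barriers from the complex of the two partners. This step's barrier is 18.7 kcal/mol at B3LYP-D3(BJ)/def2-SVP and 20.5 kcal/mol at B3LYP-D3(BJ)/def2-TZVP: it moves by +1.8 kcal/mol. In its class, 54 steps computed alike, the same change comes to +0.7 kcal/mol in the median and to between 0.0 kcal/mol and +1.2 kcal/mol in eight of ten: this step lies over the upper end of that span. For a next step computed alike, put the B3LYP-D3(BJ)/def2-TZVP barrier at the B3LYP-D3(BJ)/def2-SVP barrier plus the class's median, allowance 0.7 kcal/mol: eight of ten or more of the steps counted came within the allowance. Taken as it is, this step's barrier at B3LYP-D3(BJ)/def2-SVP misses the one at B3LYP-D3(BJ)/def2-TZVP by 1.8 kcal/mol; the sum with the median is 19.4 kcal/mol, 1.1 kcal/mol the distance left: outside the allowance. The 54 steps counted do not include this step.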